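Look at the reactant with me: `[H]/[N:4]=[C:1](\[NH2:6])[CH2:9][C:8](=O)C(N)=O`. What sits on C1? The imine nitrogen N4 and the amino nitrogen N6, both on that one carbon, and next to C1 stands the methylene carbon C9. What lies on the other side of C9? The ketone carbon C8, which also carries an amide group.

Now read the whole step: `[H]/[N:4]=[C:1](\[NH2:6])[CH2:9][C:8](=O)C(N)=O>>[NH:4]=[C:1]=[CH2:9].NC(=O)[C:8](=O)[NH2:6]`. The new bond C8-N6 forms, C9-C8 breaks and C1-N6 breaks, while C9-C1 gains double-bond character. You can see where the amino group ends up: on C8, in one product, while N4, C1 and C9 make up the other. At the saddle point four of the five labelled atoms form a ring, and outside it lies C1-N4, a bond that is drawn double on both sides and changes only in its computed order.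

Where does that saddle point come from? It and the minima on both sides were optimised at B3LYP-D3(BJ)/def2-SVP, and every other level here is a single point on those geometries. So what are your questions? How high is the barrier on each level, and by how much do the numbers differ?

Barriers are counted from the minimum at the reactant end of the path; unless something else is named they are given in electronic energy, in the gas phase, at B3LYP-D3(BJ)/def2-SVP. For this step the calculation gives a barrier in electronic energy above the minimum at the reactant end of the path at B3LYP-D3(BJ)/def2-SVP in the gas phase that comes to 59.1 kcal/mol. What about the single point with the dispersion term left out? There you find a barrier in electronic energy above the minimum at the reactant end of the path at B3LYP/def2-SVP//B3LYP-D3(BJ)/def2-SVP in the gas phase that comes to 61.1 kcal/mol. And with another functional and another basis set? The last single point brings a barrier in electronic energy above the minimum at the reactant end of the path at ωB97M-V/def2-TZVP//B3LYP-D3(BJ)/def2-SVP in the gas phase that comes to 62.9 kcal/mol.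

Now the two ends of the path, in the same order. You start with a reaction energy of 13.3 kcal/mol in electronic energy between the minima at the two ends of the path at B3LYP-D3(BJ)/def2-SVP in the gas phase. The next single point brings a reaction energy of 13.1 kcal/mol in electronic energy between the minima at the two ends of the path at B3LYP/def2-SVP//B3LYP-D3(BJ)/def2-SVP in the gas phase. The last one comes out with a reaction energy of 14.4 kcal/mol in electronic energy between the minima at the two ends of the path at ωB97M-V/def2-TZVP//B3LYP-D3(BJ)/def2-SVP in the gas phase.

Which way does each shift in the barrier run, and by how much? Take the dispersion term to begin with: at B3LYP-D3(BJ)/def2-SVP, in electronic energy, the D3(BJ) dispersion term lowers the barrier, counted from the minimum at the reactant end of the path, by 2.0 kcal/mol. As for the last single point, in electronic energy in the gas phase, the change from B3LYP-D3(BJ)/def2-SVP to ωB97M-V/def2-TZVP//B3LYP-D3(BJ)/def2-SVP raises the barrier, counted from the minimum at the reactant end of the path, by 3.8 kcal/mol.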